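Look at the bonds to be made and broken in `[CH3:5][OH:6].C[C@H](C1OCCO1)[CH:2]=[O:8]>>[CH2:5]=[O:6].C[C@H](C1OCCO1)[CH2:2][OH:8]`: H5-C2 and H6-O8 form, H5-C5 and O6-H6 break. The step drawn here, read from left to right, is an uncatalysed transfer of two hydrogens from an alcohol to a carbonyl group. What is the alcohol? It is methanol, `[CH3:5][OH:6]`: C5 carries three hydrogens, H5 among them, and is bonded to O6, which carries H6. And the carbonyl partner? You have an aldehyde, `C[C@@H]([CH:2]=[O:8])C1OCCO1`: C2 is double-bonded to O8 and carries one hydrogen of its own. Its remaining bond goes to a stereocentre, a carbon that holds a methyl group, a hydrogen and a five-membered ring. That ring is a dioxolane with two ring oxygens, joined through the ring carbon that lies between those oxygens. What do you get from the two molecules? C5-O6 rises to a double bond, which gives formaldehyde, `[CH2:5]=[O:6]`, with two hydrogens on C5. C2-O8 drops to a single bond, which gives the alcohol `C[C@@H]([CH2:2][OH:8])C1OCCO1`, where C2 carries two hydrogens, the former H5 being one of them, and O8 carries the former H6. All barriers rest on electronic energies from B3LYP-D3(BJ)/def2-SVP; the geometries are those optimised in the gas phase, and a solvent model enters by single-point energies on them; each barrier stands above the separated molecules. For this step the calculation gives a barrier of 19.4 kcal/mol in the gas phase and of 22.1 kcal/mol in a conductor-like polarizable continuum model of acetonitrile: a change of +2.7 kcal/mol. Among the steps counted for the class, 249 in all, the median shift of the barrier is +2.4 kcal/mol; eight of ten lie between +1.7 kcal/mol and +3.0 kcal/mol; this step belongs to those counted and lies within that span. When a further step of the class is taken up, add 2.4 kcal/mol to the value in the gas phase, and the result estimates that step's barrier in the conductor-like model of acetonitrile; that estimate has a margin of 0.7 kcal/mol (so far does the span reach from its median); such a margin leaves the continuum model's own error aside. Worked through for this step, 19.4 kcal/mol plus 2.4 kcal/mol equals 21.8 kcal/mol, and the calculation in the conductor-like model of acetonitrile has 22.1 kcal/mol, so that 0.3 kcal/mol lies between the two, inside the margin; without the 2.4 kcal/mol of the rule the gap is 2.7 kcal/mol. This step's gas-phase barrier is better taken from ωB97M-V/def2-TZVP, which on the same geometries gives 28.8 kcal/mol.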